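How high is the barrier of the step `c1c(C(F)(F)F)ccc(c1)-c1cn(CCCC(=S)N(c2ccc(cc2)-c2ccccc2)[C:5](=[O:2])[O:3][C:1](C)([CH3:6])C)nn1>>C[C:1](=[CH2:6])C.C(=S)(N(c1ccc(-c2ccccc2)cc1)[C:5]([OH:2])=[O:3])CCCn1cc(-c2ccc(C(F)(F)F)cc2)nn1`, and how long are its changing bonds at the saddle point?

On seeing the structures the forecaster pictured O2 reaching back to pluck H6 from a methyl group of the tert-butyl unit with C1-O3 breaking in one concerted act. It reasoned that the tertiary carbon could carry much positive charge. It expected C1-O3 to stretch strongly ahead of the proton transfer. It pictured a transition state close to a tight ion pair between a tert-butyl cation and a carboxylate-like fragment. The C6-H6 bond should be moderately elongated with the proton nearer carbon than oxygen.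

For the barrier the forecaster looked at the nitrogen. It reasoned that the thioacyl and biaryl groups would draw the nitrogen lone pair away from the carbonyl. It expected a better leaving group from this. It also thought the carbonyl oxygen would be somewhat less basic. It judged that charge separation would outweigh that loss and expected a slight lowering of the barrier relative to a simple tert-butyl carbamate. In the gas phase the forecaster expected no stabilisation of the ion-pair character. It also expected the free energy correction to be small and slightly favourable. The forecaster concluded with one figure for the barrier.

In kind, the step is a loss of isobutene from a tert-butyl carbamate.

As drawn, C1 is bonded to O3, to C6 and to two further methyl carbons, and C5 carries O3, the doubly bonded O2 and the nitrogen. Two bonds break, C1-O3 and C6-H6, and one forms, O2-H6. In the products O3-C5 rises to a double bond, C5-O2 turns into a single bond and C1-C6 rises to a double bond.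

The neural network potential OrbMol v2 provided the structures and energies. The potential mimics ωB97M-V in def2-TZVPD. The electronic energies were corrected by a small network taught on like steps at the potential's target DFT level. Energies are gas-phase free energy (Grimme's treatment of low modes, at 298 K and 1 atm), measured from the starting minimum.

Take the bond that breaks at C1: the calculation yields C1-O3 at 1.47 Å at the reactant end and C1-O3 measuring 2.35 Å in the transition structure. The forecast of 2.35 Å for C1-O3 proved right to the printed digit.

Then comes the bond to hydrogen at C6, with C6-H6 of length 1.09 Å at the path's start and C6-H6 measuring 1.24 Å at the saddle. The forecast of 1.27 Å for C6-H6 turned out 0.03 Å too long.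

The bond that forms at O2 appears with O2-H6 at 1.44 Å in the transition state and O2-H6 measuring 0.98 Å in the path's last minimum.

Bond orders give a second view of the same structure, and the bond orders are Wiberg's, by GFN2-xTB. The two bonds that break show a C1-O3 bond order of 0.11 at the transition state and a C6-H6 bond order of 0.55. The bond that forms has an O2-H6 bond order of 0.25. Around C5 the computed structure shows a C5-O2 bond order of 1.37 and an O3-C5 bond order of 1.54. Between C1 and C6 it has a C1-C6 bond order of 1.38.

Now the energies. The balance of the step is an energy change of 12.2 kcal/mol from the first minimum to the last, the products staying together as one complex. What remains is the height of the step, with a barrier of 33.1 kcal/mol. The blind guess of 31.0 kcal/mol for the barrier came out 2.1 kcal/mol too low. The barrier is that of a single initial conformer. Thermal terms come from the uncorrected potential.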